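The bonds to be made and broken stand in the reaction as drawn, `O[C@H]1[C@@H]([C@@H](CO)[N:7](C[C@@H]1O)Cc1c(c(F)c(F)c(c1F)F)F)O.[CH3:2][Br:8]>>OC[C@@H]1[C@@H](O)[C@H](O)[C@@H](O)C[N@+:7]1(Cc1c(F)c(F)c(F)c(F)c1F)[CH3:2].[Br-:8]`: N7-C2 forms and C2-Br8 breaks. As drawn, the step is a displacement of halide from an alkyl halide by a tertiary amine. The substrate carries a ring of six atoms, one of them nitrogen, with three hydroxyl groups and a hydroxymethyl group on its carbons and a pentafluorobenzyl group on the nitrogen. In the product N7 bears a formal positive charge and four carbon substituents, and Br8 is a bromide anion.

Three questions are open. How high is the saddle point between these two sides? Is that height one number, or does it depend on the kind of energy quoted? And what becomes of it when the zero of the count moves?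

For all that comes next, the zero is the separate molecules, in gas-phase electronic energy, save where noted. Both geometries and energies were computed with the neural network potential OrbMol v2. The step, then, has a barrier that comes to 28.8 kcal/mol above the separate molecules, in electronic energy. The path started from a single starting conformer.

The next kind of energy to place is free energy. Placed in that kind of energy, this step has a barrier that comes to 42.6 kcal/mol above the separated molecules, in free energy (Grimme's treatment of low modes, 298 K, 1 atm). The treatment named there places each vibration between an oscillator and a free rotor, closer to the rotor the softer the vibration. The barrier measured from the separate molecules goes up by 13.8 kcal/mol as free energy is used instead of electronic energy.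

The count itself is the remaining choice. For two partners there are two zeros: the molecules apart, and the minimum that they form with each other. The second zero gives the step a barrier that comes to 36.2 kcal/mol above the complex of the two partners, in electronic energy. Counting from the complex of both partners instead of the isolated molecules adds 7.4 kcal/mol to the electronic barrier. The second zero, in free energy, gives the step a barrier that comes to 37.8 kcal/mol above the partners' complex, in free energy. The potential was fitted to ωB97M-V/def2-TZVPD.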